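`C/[CH:4]=[CH:9]/[CH:6]=[CH:5]/CO.C[CH:1]=[O:3]>>C[C@H:4]1[CH:9]=[CH:6][C@@H:5](CO)[O:3][C@H:1]1C`

`C/[CH:4]=[CH:9]/[CH:6]=[CH:5]/CO.FC(F)(F)[CH:1]=[O:3]>>C[C@@H:4]1[CH:9]=[CH:6][C@H:5](CO)[O:3][C@@H:1]1C(F)(F)F`

The two reactions drawn here belong to one class: read from left to right, each is a hetero-Diels-Alder reaction of a diene with a heterodienophile.

Same in both members: the diene, an open six-carbon chain with a hydroxyl group at one end. Its diene unit runs C4, C9, C6, C5, with double bonds at C4-C9 and C6-C5 and a single bond at C9-C6. C4 carries a methyl group of the diene's own; don't mix that one up with the member's name. C5 carries a hydroxymethyl group. The partner in each member is an aldehyde, with carbonyl carbon C1 and carbonyl oxygen O3. Two bonds form in both members: C4-C1 and C5-O3. No bond breaks. C4-C9 drops to a single bond, C6-C5 drops to a single bond, C1-O3 drops to a single bond, and C9-C6 rises to a double bond.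

One group changes, and it sits directly on C1, an atom that gains a bond. The methyl member has a methyl group there, which makes its partner acetaldehyde. The trifluoromethyl member has a trifluoromethyl group there, which makes its partner trifluoroacetaldehyde. Each product is a six-membered ring, running C4, C9, C6, C5, O3, C1, with one ring oxygen and the double bond at C9-C6. The hydroxyl group is untouched.

The barriers are told in electronic energy, in the gas phase; a gap is called only where it is larger than 1.0 kcal/mol; the zero of both barriers is the separated molecules; no structure is optimised anew for either level: the geometries are those of B3LYP-D3(BJ)/def2-SVP.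

At M06-2X/def2-TZVP one finds a barrier of 21.8 kcal/mol for the methyl member and of 12.5 kcal/mol for the trifluoromethyl member; the trifluoromethyl member's is the lower by 9.3 kcal/mol.

The methyl member comes to a barrier of 21.8 kcal/mol at ωB97M-V/def2-TZVP, the trifluoromethyl member to one of 12.4 kcal/mol: the trifluoromethyl member has the lower one, by 9.4 kcal/mol.

Between M06-2X/def2-TZVP and ωB97M-V/def2-TZVP the two barriers move by 0.0 kcal/mol (the methyl member) and -0.1 kcal/mol (the trifluoromethyl member); with its sign, as the trifluoromethyl member's barrier less the methyl member's, the gap reads -9.3 kcal/mol and then -9.4 kcal/mol: a move of 0.1 kcal/mol.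

Across 527 counted pairs of 530 reactions in this class, the sizes of the moves have these medians: 0.5 kcal/mol for a barrier, 0.2 kcal/mol for a gap; for eight of ten gaps the move is 0.4 kcal/mol or less; counted over the 379 pairs whose gap is called at M06-2X/def2-TZVP: the same order at ωB97M-V/def2-TZVP in 361, the other order in none, too close to call in 18; this pair is among those counted.

When a further pair of the class is taken up, carry the gap over from M06-2X/def2-TZVP to ωB97M-V/def2-TZVP unchanged and allow 0.4 kcal/mol, which covers eight cases of ten; against a gap's 0.2 kcal/mol, a barrier's own median move is 0.5 kcal/mol: twice as much or more; the 0.4 kcal/mol comes from the spread of the gaps' moves and holds nothing of the error of either level.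

This pair's gap moves by 0.1 kcal/mol, within the 0.4 kcal/mol that eight of ten keep; the pair's order holds: the trifluoromethyl member has the lower barrier at M06-2X/def2-TZVP and at ωB97M-V/def2-TZVP.

How often such an estimate holds was counted on some computed cases of the class; for further cases it may hold less often.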